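`Fc1ccccc1[C:7]#[N+:2][S-:1].CS[C:6]#[CH:9]>>CS[c:6]1[c:7](-c2ccccc2F)[n:2][s:1][cH:9]1`

`Clc1ccc([C:7]#[N+:2][S-:1])cc1.CS[C:6]#[CH:9]>>CS[c:6]1[c:7](-c2ccc(Cl)cc2)[n:2][s:1][cH:9]1`

The two reactions shown share their class: either one, taken from left to right as drawn, is a 1,3-dipolar cycloaddition of a nitrile sulfide to an alkyne.

The 2-fluorophenyl member and the 4-chlorophenyl member share one left-hand partner: an alkyne with the triple bond C6-C9, a methylsulfanyl group on C6 and a hydrogen on C9. The other left-hand partner, in each member, is a nitrile sulfide: S1 bears the negative formal charge, N2 the positive one, and N2 is triply bonded to C7, which carries the aryl group. The right-hand side of each member is one molecule with a five-membered ring. The ring atoms, in turn, are S1, N2, C7, C6 and C9. Two bonds are new on the right-hand side of both members, C7-C6 and S1-C9. As drawn, no bond is gone: C7-N2 and C6-C9, triple on the left-hand side, are ring bonds on the right-hand side. The one changed group is the aryl group, and on both sides it sits directly on C7, an atom whose bonds change. In the 2-fluorophenyl member the fluorine stands on the ring carbon next to the one bonded to C7; in the 4-chlorophenyl member the chlorine stands on the ring carbon opposite that one.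

Two reaction energies within 1.0 kcal/mol of each other are too close to call; otherwise the more negative one is named as the lower; both reaction energies are defined alike: the difference between the separate, relaxed molecules of the two sides, with the left-hand side subtracted; the structures of reactants and products were optimised once, at B3LYP-D3(BJ)/def2-SVP, and their harmonic frequencies come from that level too; the level B3LYP-D3(BJ)/def2-SVP and the gas phase are common to the four reaction energies; in the free energies the temperature is 298.15 K and each molecule is an ideal gas at 1 atm; two molecules end as one in both reactions: translation and rotation are given up for vibration, a loss of entropy that the free energy counts and the electronic energy does not.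

For the reaction energy in electronic energy the calculation returns -78.5 kcal/mol for the 2-fluorophenyl member and -79.4 kcal/mol for the 4-chlorophenyl member, 0.9 kcal/mol from each other: no lower member is named.

In free energy the reaction energy of the 2-fluorophenyl member is -60.4 kcal/mol and that of the 4-chlorophenyl member -61.5 kcal/mol; the 4-chlorophenyl member's reaction energy is the lower of the two, by 1.1 kcal/mol.

The difference, the 4-chlorophenyl member's reaction energy less the 2-fluorophenyl member's, is itself a reaction energy: that of a formal exchange, the 4-chlorophenyl member's reaction run forwards and the 2-fluorophenyl member's run backwards.

From electronic energy to free energy, +18.1 kcal/mol is the shift of the 2-fluorophenyl member's reaction energy and +17.9 kcal/mol that of the 4-chlorophenyl member's: the difference goes from -0.9 kcal/mol to -1.1 kcal/mol, a change of 0.2 kcal/mol.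

The count for this class covers 363 pairs built from 281 reactions: the median shift of a reaction energy is 16.9 kcal/mol in size, the median change of a difference 0.3 kcal/mol; eight in ten differences change by 0.8 kcal/mol or less; a lower member can be named in electronic energy in 186 pairs: in free energy the same member is lower in 170, the other in none, and the call is too close in 16; this pair is one of the pairs counted for the class.

For one more pair from the class, estimate the difference in free energy by the one in electronic energy; eight times out of ten the two lie within 0.8 kcal/mol; the lower member stays the lower in 170 of 186 pairs that can be ranked; single reaction energies are shifted at least twice as much, 16.9 kcal/mol against 0.3 kcal/mol in the median; the accuracy of the harmonic treatment is not what these counts test.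

This pair's own difference changes by 0.2 kcal/mol between the two settings, within the rule's 0.8 kcal/mol; in electronic energy no lower member can be named, while in free energy the 4-chlorophenyl member lies lower.

How often such an estimate holds was counted on some computed cases of the class; for further cases it may hold less often.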